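Take the two molecules on the board one at a time, and read off what sits on each reacting atom. In `[CH2-:6][N+:5]#[C:7]c1ccc(Br)cc1` you have a chain of three atoms that carries the formal charges. C7 sits at one end and bears the bromophenyl ring, with the bromine para to the ring carbon bonded to C7. N5 stands in the middle with the formal plus charge. C6 sits at the other end, a methylene end with the formal minus charge. In `C[C:2](=[O:3])C(F)(F)F` you have a ketone. Its carbonyl carbon C2 bears a methyl group and a trifluoromethyl group, and O3 is the carbonyl oxygen. Now write the change out in full, with the labels on the atoms: `Brc1ccc([C:7]#[N+:5][CH2-:6])cc1.C[C:2](C(F)(F)F)=[O:3]>>C[C@@:2]1(C(F)(F)F)[C:7](c2ccc(Br)cc2)=[N:5][CH2:6][O:3]1`. The step drawn here, read from left to right, is a 1,3-dipolar cycloaddition of a nitrile ylide to a carbonyl group.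

Read the bonds off the two sides. Two bonds form, C7-C2 and C6-O3. C2-O3 drops to a single bond, and N5-C7 drops from a triple to a double bond. The drawn product is `C[C@:2]1(C(F)(F)F)[O:3][CH2:6][N:5]=[C:7]1c1ccc(Br)cc1`, and it holds a five-membered ring. Walk round that ring and you pass C2, C7, N5, C6 and O3. C2 now bears the methyl group, the trifluoromethyl group, C7 and O3. C6 is a methylene group between N5 and O3. The bromophenyl ring stays on C7.

For the bonds, by bond order is meant the Wiberg bond order in the IAO basis, by charge the IAO charge. For the numbers, what follows is electronic energy at B3LYP-D3(BJ)/def2-SVP in the gas phase, with each barrier counted from the complex of the two partners, wherever nothing else is named. What you cannot read off the drawing is where the transition state lies, how high it stands and how far the forming bonds have come there.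

Now walk along the path from the reactant end, and keep your eye on C7-C2 and C6-O3. The point at 25% of the stretch of the path in which the bonds change has an electronic energy at B3LYP-D3(BJ)/def2-SVP in the gas phase of 1.6 kcal/mol above the complex of the two partners, with 2.27 Å for C7-C2 (bond order 0.26), 2.51 Å for C6-O3 (0.11). Where does the transition state lie? The transition state comes at 37% of the stretch of the path in which the bonds change. How high is it? The calculation finds a 1.9 kcal/mol barrier at B3LYP-D3(BJ)/def2-SVP in the gas phase, in electronic energy, above the complex of the two partners. Beside that stands a 2.1 kcal/mol barrier at ωB97M-V/def2-TZVP//B3LYP-D3(BJ)/def2-SVP in the gas phase, in electronic energy, above the complex of the two partners. How far have the two forming bonds come at that point? Early or late is judged here by the bond orders: on average the two forming bonds have come 22% of their way at the transition state (early under 40%, late over 60%), which makes it early; the place on the way, in per cent of the stretch, is a second measure. The path has a single stage.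

Now take C7-C2 and C6-O3 once more. The point at 73% of the stretch of the path in which the bonds change has an electronic energy at B3LYP-D3(BJ)/def2-SVP in the gas phase of 12.0 kcal/mol below the complex of the two partners, with 1.85 Å for C7-C2 (bond order 0.74), 1.89 Å for C6-O3 (0.59). At 73% of that stretch the path is not yet at its end: the energy there lies 37.7 kcal/mol above the minimum at the product end of the path. The whole step has a reaction energy of -49.7 kcal/mol at B3LYP-D3(BJ)/def2-SVP in the gas phase, in electronic energy, between the minima at the two ends of the path. This step's reaction energy is better taken from ωB97M-V/def2-TZVP, which on the same geometries gives -57.0 kcal/mol.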